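`O=[C:3]1[CH2:9][C@H:1](c2ccncc2)[O:8]1`

What does swapping the group on C1 do to the barrier when these four-membered rings lose carbon dioxide?

Let us start with what is drawn. The 4-pyridyl member is `O=[C:3]1[CH2:9][C@H:1](c2ccncc2)[O:8]1` and the cyanomethyl member is `N#CC[C@H:1]1[CH2:9][C:3](=O)[O:8]1`. Each ring holds four atoms: the carbonyl carbon C3, the ring oxygen O8, C1 and the methylene carbon C9. C1 carries the one group that differs: in the first member a pyridine ring joined directly to C1, in the second a methylene carbon bearing a cyano group. Here is the step itself, drawn for the 4-pyridyl member: `O=[C:3]1[CH2:9][C@H:1](c2ccncc2)[O:8]1>>O=[C:3]=[O:8].c1cc([CH:1]=[CH2:9])ccn1`. C9-C3 breaks and C1-O8 breaks. C9-C1 rises to a double bond, and O8-C3 rises to a double bond. The changed group therefore stands on an atom that loses a bond.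

From these structures alone, what should the group do? The forecaster pictured positive charge building on C1 in the transition state. The forecaster reasoned that the pyridine ring would offer conjugation to that centre and to the forming double bond. It reasoned that the cyano group would destabilize positive charge on C1 and that the saturated methylene would insulate it from the forming double bond. It concluded that the cyanomethyl member should have the higher barrier and that the 4-pyridyl member should have the lower one. It judged that an aryl group should help relative to a plain alkyl group and that a cyano-substituted alkyl group should sit somewhat worse than plain alkyl. It guessed a size for the gap from that comparison.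

The level is ωB97M-V/def2-TZVP//B3LYP-D3(BJ)/def2-SVP in the gas phase and the energies are given in electronic energy, unless something else is named; a barrier is counted from the reactant at its lowest located minimum. On the order of the two members, the blind forecast that the 4-pyridyl member would have the lower barrier holds: the barrier in electronic energy above the reactant at its lowest located minimum at ωB97M-V/def2-TZVP//B3LYP-D3(BJ)/def2-SVP in the gas phase for the 4-pyridyl member, 42.0 kcal/mol, is lower than that for the cyanomethyl member, 45.1 kcal/mol. In the calculation, the barrier in electronic energy above the reactant at its lowest located minimum at ωB97M-V/def2-TZVP//B3LYP-D3(BJ)/def2-SVP in the gas phase of the cyanomethyl member lies 3.1 kcal/mol above that of the 4-pyridyl member. The blind forecast of 4.0 kcal/mol for the gap by which the 4-pyridyl member would lie below the other, both barriers taken in electronic energy above the reactant at its lowest located minimum at ωB97M-V/def2-TZVP//B3LYP-D3(BJ)/def2-SVP in the gas phase, came out 0.9 kcal/mol too large, which counts as a hit.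

Now the transition states, one member beside the other. Bond orders are Wiberg bond orders in the IAO basis and charges are IAO charges, at B3LYP-D3(BJ)/def2-SVP. The group stands on C1. The bond to ask about is C1-O8, set beside C9-C3, the other ring bond that breaks. At the transition state of the 4-pyridyl member, C1-O8 is further along than C9-C3, and at the transition state of the cyanomethyl member, C9-C3 is less advanced than C1-O8. How evenly do the two bonds change in each member? The synchronicity at the transition state of the cyanomethyl member, 0.76, is larger than that at the transition state of the 4-pyridyl member, 0.63.

Then the ring atoms. The charge on C1 at the transition state of the cyanomethyl member, 0.12 e, is more positive than that at the transition state of the 4-pyridyl member, 0.09 e. The carbon that ends up in carbon dioxide, C3, carries 0.57 e on C3 at the transition state of the 4-pyridyl member, beside 0.59 e on C3 at the transition state of the cyanomethyl member. The two members are about the same in the mean share of their change in bond order that the two breaking bonds have made, the charge on C9 and the charge on O8, all at the transition state.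

Where does the step end? Each member gives carbon dioxide and an alkene, `C=Cc1ccncc1` for the 4-pyridyl member and `C=CCC#N` for the cyanomethyl member. The reaction energy in electronic energy between the separate, relaxed molecules of the two sides at ωB97M-V/def2-TZVP//B3LYP-D3(BJ)/def2-SVP in the gas phase for the cyanomethyl member, -8.7 kcal/mol, is higher than that for the 4-pyridyl member, -10.2 kcal/mol.

One more pair of barriers remains. The barrier in electronic energy above the reactant at its lowest located minimum at B3LYP-D3(BJ)/def2-SVP in the gas phase for the 4-pyridyl member, 35.2 kcal/mol, is lower than that for the cyanomethyl member, 40.7 kcal/mol.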